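On seeing `C=[CH:8]C.N=[C:2]=[N:1]C=O>>[H]/N=[C:2](/[NH:1]C=O)[C:8](=C)C`, the forecaster thought of an addition of the carbon-hydrogen bond on C8 across a carbon-nitrogen double bond through a ring of four atoms. Partner A is `C=[CH:8]C`, which bears H8 and C8, and partner B is `N=[C:2]=[N:1]C=O`, which bears N1 and C2. As drawn, C2-C8 forms, N1-H8 forms and C8-H8 breaks, while N1-C2 drops to a single bond. The terminal carbon-carbon double bond of partner A appears on both sides of the arrow, and the formyl group stays on N1.

The forecaster reasoned that the ring would force the migrating hydrogen off a straight line between C8 and N1, and that this would be costly. It reasoned that a vinylic carbon-hydrogen bond would be strong and hard to break. The forecaster argued that C2 would be strongly electrophilic and that this would help the new carbon-carbon bond. It reasoned that the formyl group would make N1 a poorer acceptor of the proton, and that the transfer would cost more as a result. The methyl group on C8 was thought to help a little. The forecaster judged that these effects together would fix the height of the barrier. The forecaster pictured C2-C8 as advanced but unfinished at the transition state. It expected the hydrogen to stand roughly midway between C8 and N1. The forecaster reasoned that bond-making and bond-breaking would be balanced, and that the transition state would sit centrally.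

The calculation locates a saddle point with a single imaginary frequency of 1094i cm-1, and the path has a single stage. For the new carbon-carbon bond, the optimised structure has C2-C8 at 1.68 Å at the transition state, and the forecast of 2.08 Å for C2-C8 was 0.40 Å too long. The path ends with C2-C8 at 1.50 Å at the product end of the path. On the nitrogen side of the migrating hydrogen, the saddle point shows N1-H8 at 1.60 Å at the transition state. The forecast of 1.45 Å for N1-H8 was 0.15 Å too short. The product structure has N1-H8 at 1.01 Å at the product end of the path. The breaking bond starts from C8-H8 at 1.10 Å at the reactant end of the path and stands at C8-H8 at 1.23 Å at the transition state. The hydrogen thus stands closer to C8 than the forecaster's guess of roughly midway had placed it.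

Lengths are one measure of progress, and bond orders are another. The bond orders are of Wiberg's kind, in the IAO basis and the charges are IAO charges, at B3LYP-D3(BJ)/def2-SVP. The saddle point carries a bond order of 0.69 for C2-C8 at the transition state, a bond order of 0.21 for N1-H8 and a bond order of 0.53 for C8-H8. In these terms, C2-C8 stands at 68% of its change in bond order, while N1-H8 stands at 24% of its change in bond order. In the same terms, C8-H8 stands at 44% of its change in bond order. Across the three bonds, the three forming and breaking bonds have made 45% of their change in bond order on average, and the structure has a synchronicity of 0.75 at the transition state. As to the position of the saddle point along the path, the blind forecast that the transition state would be central holds: this is a central transition state. Along the path N1-H8 lags behind C2-C8, and along the path C8-H8 lags behind C2-C8.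

What of the motion across the saddle point? N1-H8 makes up 60% of the stretching of the three forming and breaking bonds in the imaginary mode, and C8-H8 makes up 38% of the stretching of the three forming and breaking bonds in the imaginary mode. C2-C8 makes up 3% of the stretching of the three forming and breaking bonds in the imaginary mode.

Which way does charge move between the partners? Partner A has given up 0.38 e of charge at the transition state, and partner B has taken up 0.38 e of charge at the transition state. The frontier orbitals of the separate partners belong beside this charge flow: the gap from the HOMO of partner A to the LUMO of partner B at B3LYP-D3(BJ)/def2-SVP, 5.5 eV, is smaller than the gap from the HOMO of partner B to the LUMO of partner A at B3LYP-D3(BJ)/def2-SVP, 8.1 eV.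

The energies remain. Energies are given in electronic energy at ωB97M-V/def2-TZVP//B3LYP-D3(BJ)/def2-SVP in the gas phase, unless something else is named, and a barrier is counted from the complex of the two partners. The step comes with a reaction energy in electronic energy between the minima at the two ends of the path at ωB97M-V/def2-TZVP//B3LYP-D3(BJ)/def2-SVP in the gas phase that comes to -29.1 kcal/mol. For the height of the saddle point, three values are at hand. The calculation offers a barrier in electronic energy above the complex of the two partners at B3LYP-D3(BJ)/def2-SVP in the gas phase that comes to 58.2 kcal/mol. Beside it stands a barrier in electronic energy above the complex of the two partners at M06-2X/def2-TZVP//B3LYP-D3(BJ)/def2-SVP in the gas phase that comes to 62.8 kcal/mol. The reference value is a barrier in electronic energy above the complex of the two partners at ωB97M-V/def2-TZVP//B3LYP-D3(BJ)/def2-SVP in the gas phase that comes to 61.5 kcal/mol. The blind forecast of 49.0 kcal/mol for the barrier in electronic energy above the complex of the two partners at ωB97M-V/def2-TZVP//B3LYP-D3(BJ)/def2-SVP in the gas phase was 12.5 kcal/mol too low.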